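I start with what is drawn. The first partner is `O/[N:5]=[NH+:1]/[CH2-:3]`. It is a chain of three reacting atoms: C3, N1, N5. C3 is a methylene end with a formal negative charge. N1 sits in the middle, carries one hydrogen and a formal positive charge, and is drawn with a double bond to N5. N5 carries a hydroxyl group. The second partner is `[H][H]`, two hydrogen atoms and nothing else.

The product is `O[NH:5][NH:1][CH3:3]`. I compare atom by atom. C3 has picked up Ha, so the methylene end has become a methyl group. N5 has picked up Hb. That gives me the list. C3-Ha forms. N5-Hb forms. Ha-Hb breaks. N5-N1 drops to a single bond, as the drawing shows. Both formal charges are gone in the product.

Now I count the atoms that take part: C3, N1, N5, Hb, Ha. At the transition state the reacting atoms form a ring of five atoms. The two hydrogens bridge the two ends of the chain.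

My questions are these. Do the two new bonds to hydrogen change together or one after the other? Where on the path does the transition state lie? How high is the barrier?

Two conventions, then I walk. For the bonds, by bond order is meant the Wiberg bond order in the IAO basis, by charge the IAO charge. For the energies, barriers are counted from the complex of the two partners; unless something else is named they are given in electronic energy, in the gas phase, at B3LYP-D3(BJ)/def2-SVP.

I begin at the reactant end and look at the distances from the two hydrogens to the chain ends. In the calculation, at 5% of the stretch of the path in which the bonds change the electronic energy at B3LYP-D3(BJ)/def2-SVP in the gas phase is 5.3 kcal/mol above the complex of the two partners, with C3-Ha at 2.21 Å (bond order 0.06), N5-Hb at 2.03 Å (0.08), Ha-Hb at 0.80 Å (0.91).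

Next I look for the top of the profile, and at the same three bonds there. Where is it? The transition state comes at 59% of the stretch of the path in which the bonds change. I take the point that lies there: at 59% of the stretch of the path in which the bonds change the electronic energy at B3LYP-D3(BJ)/def2-SVP in the gas phase is 16.9 kcal/mol above the complex of the two partners, with C3-Ha at 1.63 Å (bond order 0.37), N5-Hb at 1.56 Å (0.36), Ha-Hb at 0.95 Å (0.55).

How does the path run as a whole? The path runs in one stage.

Now the sequence of the two new bonds. The computed path shows that along the path N5-Hb and C3-Ha change together. I ask the same of the breaking bond and the nitrogen end: along the path Ha-Hb and N5-Hb change together.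

What remains is the height. The path's own level yields a barrier of 16.9 kcal/mol in electronic energy above the complex of the two partners at B3LYP-D3(BJ)/def2-SVP in the gas phase. On the same geometry, the second level yields a barrier of 18.3 kcal/mol in electronic energy above the complex of the two partners at ωB97M-V/def2-TZVP//B3LYP-D3(BJ)/def2-SVP in the gas phase.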